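How large is the difference in the barrier of this step between two levels of theory on one set of geometries, where does the step stand in its class, and what is to be allowed for on a next step of the class? Read off the drawing, `[H]/[N:3]=[C:1](/C=C)[C:9](=C)[CH2:7][NH2:6]>>[NH:6]=[CH2:7].C=C[C:1]([NH2:3])=[C:9]=C`, the reactant is a single open-chain molecule: C1 carries a vinyl group and the imine nitrogen N3, which bears one hydrogen, and its neighbour C9 carries a methylene group and the carbon C7, whose amino nitrogen N6 bears H6 and a second hydrogen. A class here gathers steps in which the same bonds change; in this step a hydrogen-nitrogen bond forms, a carbon-carbon bond breaks, a hydrogen-nitrogen bond breaks, a carbon-carbon single bond becomes a double bond, a carbon-nitrogen single bond becomes a double bond and a carbon-nitrogen double bond becomes a single bond; its fellow members are steps that start from one molecule, from a public data set, recomputed here. Membership goes by the changing bonds and by which of them share an atom, not by what else the molecule bears; the largest member has 10 non-hydrogen atoms. The chain N3, C1, C9, C7, N6 links the two nitrogens through three carbons. N3-H6 forms and N6-H6 breaks, which hands H6 from N6 to N3. C7-C9 breaks, and the molecule comes apart in two. C7-N6 rises to a double bond, C1-C9 rises to a double bond and C1-N3 drops to a single bond. At the saddle point the reacting atoms form a ring of six atoms. One product is methanimine, in which N6 now bears one hydrogen. The other is an allene: C9 now stands between two double bonds, and C1 bears an amino group, N3 with two hydrogens. Electronic energies in the gas phase, barriers from the minimum at the reactant end of the path; both levels on geometries from B3LYP-D3(BJ)/def2-SVP. This step's barrier is 59.7 kcal/mol at M06-2X/def2-TZVP and 61.5 kcal/mol at ωB97M-V/def2-TZVP: it moves by +1.8 kcal/mol. In its class, 46 steps computed alike, the same change comes to +1.7 kcal/mol in the median and to between +1.1 kcal/mol and +2.3 kcal/mol in eight of ten: this step lies inside that span. The barrier at ωB97M-V/def2-TZVP of a next step computed alike is estimated by its barrier at M06-2X/def2-TZVP with the class's median added, give or take 0.6 kcal/mol: it held in eight of ten or more of these steps. This step's own barriers, 59.7 kcal/mol at M06-2X/def2-TZVP and 61.5 kcal/mol at ωB97M-V/def2-TZVP, differ by 1.8 kcal/mol; with the median added the sum reads 61.4 kcal/mol and misses by 0.1 kcal/mol: within the allowance. This step belongs to the 46 steps counted.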